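What could a reader of the structures know, and what lay out of reach? The forecaster saw the drawn molecules, the bonds that change, the level and the medium, and it saw no energy and no geometry of the calculation. The step as drawn is `FC(F)(F)c1cccc([CH2:7][OH:8])c1.C/[CH:4]=[N:3]/C>>FC(F)(F)c1cccc([CH:7]=[O:8])c1.C[CH2:4][NH:3]C`. As drawn, from left to right, this step is an uncatalysed transfer of two hydrogens from an alcohol to an imine. Partner A is `[OH:8][CH2:7]c1cccc(C(F)(F)F)c1`, which bears H8, H7, C7 and O8, and partner B is `C/[CH:4]=[N:3]/C`, which bears N3 and C4. The drawing itself settles the bookkeeping. H7 leaves C7 for C4, and H8 leaves O8 for N3. H7-C7 and O8-H8 break, while H7-C4 and H8-N3 form. C7-O8 rises to a double bond and C4-N3 drops to a single bond.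

What the drawing leaves open is the cost of the step, the position of its transition state and the lengths of the bonds at that point. The forecaster reasoned that H7 must migrate across a long distance with nothing to mediate the transfer. It thought that the trifluoromethyl group should make H7 somewhat less willing to leave. It reasoned that bringing two molecules together should add an entropic cost. The forecaster judged that all of this should push the barrier up. The forecaster reasoned that the two sides of the step should be close to balanced. It concluded that the transition state should sit near the middle of the path. The forecaster expected H7-C7 to be stretched at that point and H8-N3 to be still somewhat long.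

Each of these claims needs a number, and each number needs its terms. Unless something else is named, an energy here is a free energy (low modes after Grimme, 1 M) at PBE0-D3(BJ)/def2-SVP on geometries from B3LYP-D3(BJ)/def2-SVP in the gas phase, and a barrier is counted from the separated molecules. Where does the cost lie? The calculation splits it between the two partners, and the electronic distortion energy of partner A at B3LYP-D3(BJ)/def2-SVP in the gas phase, 64.6 kcal/mol, is larger than that of partner B, 9.8 kcal/mol. The 64.6 kcal/mol of electronic energy to distort partner A, the 9.8 kcal/mol of electronic energy to distort partner B and the electronic interaction energy of -58.5 kcal/mol between them add up to the barrier of 15.9 kcal/mol in electronic energy above the separated molecules at B3LYP-D3(BJ)/def2-SVP in the gas phase. How high is the free-energy barrier, and how firm is that height across functionals? On the geometries optimised at B3LYP-D3(BJ)/def2-SVP, the saddle point's and those of the minima on both sides, the barrier in free energy (low modes after Grimme, 1 M) above the separated molecules in the gas phase comes to 25.5 kcal/mol at B3LYP-D3(BJ)/def2-SVP, 27.2 kcal/mol at B3LYP-D3(BJ)/6-31G(d), 29.7 kcal/mol at ωB97X-D/def2-SVP, 33.8 kcal/mol at ωB97X-D/def2-TZVP and 24.4 kcal/mol at PBE0-D3(BJ)/def2-SVP. The blind forecast of 40.0 kcal/mol for the barrier in free energy (low modes after Grimme, 1 M) above the separated molecules at PBE0-D3(BJ)/def2-SVP//B3LYP-D3(BJ)/def2-SVP in the gas phase lies 15.6 kcal/mol over the calculated value.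

What separates the two ends of the reaction? Here the calculation has a reaction energy in free energy (low modes after Grimme, 1 M) between the separate, relaxed molecules of the two sides at PBE0-D3(BJ)/def2-SVP//B3LYP-D3(BJ)/def2-SVP in the gas phase that comes to -6.7 kcal/mol.

Do the bonds change in one movement or in several? Along the path the bonds change in one stage. The carbon-hydrogen bond of the alcohol is the next thing to check. The optimised structures have H7-C7 measuring 1.11 Å at the reactant end of the path and then H7-C7 measuring 1.26 Å at the transition state. The forecast of 1.35 Å for H7-C7 is 0.09 Å longer than the calculated value and counts as a hit. On the nitrogen side the computed geometries show H8-N3 measuring 1.02 Å at the product end of the path and H8-N3 measuring 1.13 Å at the transition state. The forecast of 1.30 Å for H8-N3 is 0.17 Å longer than the calculated value. And the remaining two bonds? The geometry there shows O8-H8 measuring 1.40 Å and H7-C4 measuring 1.56 Å.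

Lengths alone leave the electronic side open, so the terms for that come next. By bond order is meant the Wiberg bond order in the IAO basis, by charge the IAO charge, at B3LYP-D3(BJ)/def2-SVP. How much charge crosses between the partners? Partner A has taken up 0.09 e of charge at the transition state, and partner B has given up 0.09 e of charge at the transition state. What of the two bonds that shift in order? The computed structure carries C7-O8 with a bond order of 1.29 at the transition state and C4-N3 with a bond order of 1.43. How far has each of the four forming and breaking bonds travelled? H7-C7 has made 35% of its change in bond order, and O8-H8 has made 65% of its change in bond order. H7-C4 has made 32% of its change in bond order, and H8-N3 has made 63% of its change in bond order. On average the four forming and breaking bonds stand at 49% of their change in bond order. Concerning the position of the transition state, the blind forecast that the transition state would be central holds: this is a central transition state.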